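Let us put the two structures side by side on the board and find the single change. One is `O[C@@H:5]([CH2:1][CH:2]=[CH2:3])[CH:8]=[CH2:4]`, the hydroxy member, and the other is `F[C@H:5]([CH2:1][CH:2]=[CH2:3])[CH:8]=[CH2:4]`, the fluoro member. The carbon skeleton is identical. What differs is the group on C5, a hydroxy group in one case and a fluorine atom in the other.

Where does C5 sit relative to the reacting atoms? It is one of them. In both members C1-C5 breaks and C3-C4 forms, as `O[C@@H:5]([CH2:1][CH:2]=[CH2:3])[CH:8]=[CH2:4]>>O/[CH:5]=[CH:8]/[CH2:4][CH2:3][CH:2]=[CH2:1]` lays out for the hydroxy member. The varied group therefore stands directly on an atom that gives up a bond, and it ends up on a double-bonded carbon of the product. The reacting atoms form a ring of six atoms at the transition state, a chair in each case.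

We have several questions. What does the exchange do to the barrier? How long are the two changing bonds at each transition state? How evenly do they change? Where does the step end in energy?

Before any energy goes on the board, our convention: what follows is electronic energy at ωB97M-V/def2-TZVP on geometries from B3LYP-D3(BJ)/def2-SVP in the gas phase wherever nothing else is named, with each barrier counted from the reactant at its lowest located minimum. For the barrier, the calculation finds that from the fluoro member to the hydroxy member the barrier in electronic energy above the reactant at its lowest located minimum at ωB97M-V/def2-TZVP//B3LYP-D3(BJ)/def2-SVP in the gas phase goes down by 2.0 kcal/mol, from 40.1 kcal/mol to 38.1 kcal/mol.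

Now the transition states, one bond at a time. The group stands on C5. We ask about C1-C5 to begin with. The hydroxy member shows C1-C5 at 2.08 Å at the transition state of the hydroxy member, and the fluoro member shows C1-C5 at 2.05 Å at the transition state of the fluoro member. Then the bond at the other end of the ring, where C3-C4 at the transition state of the hydroxy member, 2.17 Å, is longer than that bond at the transition state of the fluoro member, 2.08 Å. Within the hydroxy member, C3-C4 at the transition state of the hydroxy member, 2.17 Å, is longer than C1-C5, 2.08 Å. Within the fluoro member, C3-C4 at the transition state of the fluoro member, 2.08 Å, and C1-C5, 2.05 Å, are about the same.

How far have the bonds come? A word on terms: by bond order is meant the Wiberg bond order in the IAO basis, at B3LYP-D3(BJ)/def2-SVP. In the fluoro member, C1-C5 and C3-C4 are about equally far along at the transition state of the fluoro member. Across the pair, the mean share of their change in bond order that the two forming and breaking bonds have made at the transition state of the fluoro member, 50%, and that at the transition state of the hydroxy member, 47%, are about the same, and the transition state is central in both members. As for evenness, the synchronicity at the transition state of the hydroxy member, 0.88, is smaller than that at the transition state of the fluoro member, 0.96.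

Where does each step end? Computed for the two products, the reaction energy in electronic energy between the separate, relaxed molecules of the two sides at ωB97M-V/def2-TZVP//B3LYP-D3(BJ)/def2-SVP in the gas phase for the hydroxy member, -3.0 kcal/mol, is lower than that for the fluoro member, 1.4 kcal/mol.

Which distance at the transition state goes with the barrier in this pair?

In this pair the lower barrier in electronic energy above the reactant at its lowest located minimum at ωB97M-V/def2-TZVP//B3LYP-D3(BJ)/def2-SVP in the gas phase goes with the longer C3-C4 distance at the transition state.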